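In `[H]/N=[C:7](/C)[CH2:4]/[CH:8]=[NH+:6]\[CH-:3]N>>[H]/N=[C:7](/C)[CH:3](N)[NH:6][CH:8]=[CH2:4]`, the reacting atom C3 bears an amino group, one hydrogen and a formal negative charge, its neighbour N6 bears one hydrogen and a formal positive charge, and C7 is an imine carbon with a methyl group. Sorted by what happens to the bonds, this step stands with steps that start from one molecule, from a public data set, recomputed alike, in which likewise a carbon-carbon bond forms, a carbon-carbon bond breaks, a carbon-carbon single bond becomes a double bond and a carbon-nitrogen double bond becomes a single bond. For the class it counts which bonds change and which of them share an atom, nothing else in the molecule; no member has more than 9 non-hydrogen atoms. The reactant is an open chain, neutral overall, in which the methylene carbon C4 links C7 to C8, and C8, with one hydrogen, stands double-bonded to N6. In the step C7 parts from C4 and attaches to C3. C3-C7 forms and C7-C4 breaks, with C7 common to both bonds. C8-C4 rises to a double bond, and C4 is the atom it shares with the bond that breaks. In the product C3 bears hydrogen, the amino group, N6 and C7 and carries no formal charge; N6, neutral with its one hydrogen, joins C3 to C8 through single bonds; C8 and C4 make up a vinyl group with C4 as its methylene end; and C7 bears C3 in place of C4. On geometries from B3LYP-D3(BJ)/def2-SVP throughout: electronic energies in the gas phase, with barriers from the minimum at the reactant end of the path. From B3LYP-D3(BJ)/def2-SVP to ωB97M-V/def2-TZVP this step's barrier goes from 19.9 kcal/mol to 19.2 kcal/mol: by -0.7 kcal/mol. Over 38 steps of the class, computed alike, that change has a median of +0.7 kcal/mol; its middle eight tenths run from -3.6 kcal/mol to +3.0 kcal/mol: this step lies inside that span. The class moves by +0.7 kcal/mol in the median, by less than its allowance; on a single step the median may help or not; what carries over to a next step computed alike is the barrier at B3LYP-D3(BJ)/def2-SVP plus the class's median, with an allowance of 4.3 kcal/mol, as an estimate of the barrier at ωB97M-V/def2-TZVP: the sum lay that near in eight of ten or more of the steps counted. With nothing added this step's barriers at B3LYP-D3(BJ)/def2-SVP and at ωB97M-V/def2-TZVP lie 0.7 kcal/mol apart; adding the median gives 20.6 kcal/mol and leaves 1.4 kcal/mol: within the allowance; here the barrier at B3LYP-D3(BJ)/def2-SVP taken as it is lies nearer than the sum. This step is itself among the 38 steps counted.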